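To get from left to right in `C=CC[N+:5](=[CH2:3])[O-:2].CN(C)[CH:9]=[CH2:4]>>C=CC[N:5]1[CH2:3][CH2:4][C@H:9](N(C)C)[O:2]1`, two bonds have to be made, C3-C4 and O2-C9. The step drawn here, read from left to right, is a 1,3-dipolar cycloaddition of a nitrone to an alkene. The nitrone `C=CC[N+:5](=[CH2:3])[O-:2]` brings three atoms to the job, C3, N5 and O2. C3 is a methylene end double-bonded to N5, N5 carries the positive charge and an allyl group, and O2 is the negatively charged oxygen on N5. The alkene `[CH2:4]=[CH:9]N(C)C` brings C4 and C9: C4 is its methylene end, and C9 carries one hydrogen and the dimethylamino group. C3-C4 joins the two methylene ends, and O2-C9 puts the oxygen on the carbon that bears the amino group. In the same step, C3-N5 drops to a single bond and C4-C9 drops to a single bond. The product `C=CC[N:5]1[CH2:3][CH2:4][C@H:9](N(C)C)[O:2]1` is a neutral five-membered ring running N5, C3, C4, C9, O2 and back to N5, with C9 a stereocentre of the configuration drawn. The transition state is the exo one, with the dimethylamino group as the reference group on the alkene. Every barrier is taken from the separated molecules; the level is B3LYP-D3(BJ)/def2-SVP throughout, and the kind of energy is electronic; a solvent model enters by single points alone, on the geometries optimised in the gas phase. For this step a barrier of 7.4 kcal/mol in a conductor-like polarizable continuum model of acetonitrile stands beside one of 7.7 kcal/mol in the SMD (solvation model based on density) continuum model of acetonitrile; that makes a shift of +0.3 kcal/mol. Across the 513 steps counted in this class, the shift of the barrier has -0.6 kcal/mol as its median and -1.0 kcal/mol to -0.1 kcal/mol as the span of eight in ten; this step, itself counted, lies above that span. When a further step of the class is taken up, the barrier in the SMD model of acetonitrile is estimated as the one in the conductor-like model of acetonitrile less 0.6 kcal/mol; the margin on that is 0.5 kcal/mol (so far does the span reach from its median); no error of a continuum model is in that margin, only the spread of the shift; at 0.5 kcal/mol the margin is over half of the median's 0.6 kcal/mol: the rule says which way the barrier shifts rather than how far. On the present step 7.4 kcal/mol less 0.6 kcal/mol comes out at 6.8 kcal/mol; in the SMD model of acetonitrile the calculation finds 7.7 kcal/mol; the two lie 0.9 kcal/mol apart, outside the margin; with nothing taken off the gap would be 0.3 kcal/mol: on this step the rule does worse than leaving the barrier as it is.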